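`C[O:9][CH:2](C)[O:4][CH:7](C)C`

C2 carries a methyl group, a hydrogen and two oxygens, O9 and O4, and it is the only carbon in the molecule with two oxygens on it. O9 bears a methyl group on its other side. O4 links C2 to C7, and C7 carries two methyl groups and a hydrogen. Each oxygen therefore sits between two carbons. The reaction as drawn is `C[O:9][CH:2](C)[O:4][CH:7](C)C>>C[CH:2]=[O:4].C[O:9][CH:7](C)C`.

Reading across the arrow, nothing is added and nothing is lost: the same atoms stand on both sides, in two molecules on the right. O9 trades C2 for C7 as its partner, and O4 keeps C2 alone. C7-O9 forms. C7-O4 breaks, and C2-O9 breaks. C2-O4 rises to a double bond, which gives the aldehyde on the right, beside an ether with O9 between the methyl group and C7. The hydrogens on C2 and C7 and all the methyl groups stay where they are in the drawing. The reacting atoms, C2, O4, C7 and O9, form a ring of four atoms at the transition state.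

Two conventions carry through all that comes next. Unless something else is named, an energy here is an electronic energy at B3LYP-D3(BJ)/def2-SVP in the gas phase, and a barrier is counted from the minimum at the reactant end of the path. Charges are IAO charges and bond orders are Wiberg bond orders in the IAO basis.

What does the molecule look like on the climb? The atoms to watch are C7 with its two oxygens, O4 and O9, and then C2 with O9, the other bond that breaks. At 26% of the stretch of the path in which the bonds change the electronic energy at B3LYP-D3(BJ)/def2-SVP in the gas phase is 63.0 kcal/mol above the minimum at the reactant end of the path, with C7-O9 at 2.26 Å (bond order 0.13), C7-O4 at 2.16 Å (0.55), C2-O9 at 1.46 Å (0.84).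

Where on the path does the transition state lie? The transition state lies at 41% of the stretch of the path in which the bonds change, and judged by how far the bond changes have come, the transition state is central.

What do the three bonds look like at that saddle point? At 41% of the stretch of the path in which the bonds change the electronic energy at B3LYP-D3(BJ)/def2-SVP in the gas phase is 69.7 kcal/mol above the minimum at the reactant end of the path, with C7-O9 at 2.13 Å (bond order 0.31), C7-O4 at 2.33 Å (0.29), C2-O9 at 1.55 Å (0.71).

How high is it? The climb comes out as a barrier in electronic energy above the minimum at the reactant end of the path at B3LYP-D3(BJ)/def2-SVP in the gas phase that comes to 69.7 kcal/mol, next to a barrier in electronic energy above the minimum at the reactant end of the path at ωB97M-V/def2-TZVP//B3LYP-D3(BJ)/def2-SVP in the gas phase that comes to 72.8 kcal/mol.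

Do the bonds change together or one after the other? Along the path C7-O9 lags behind C7-O4, and along the path C7-O4 changes before C2-O9.

And where along the stretch does each of the three reach its midpoint? C7-O4 is half changed at 32% of the stretch of the path in which the bonds change; C7-O9 is half changed at 50% of that stretch; C2-O9 is half changed at 60% of that stretch.

Is there an intermediate between the two ends of the path? The path runs in one stage.

One more point remains to look at, near the close of the stretch. The atoms to watch are the same ones: C7 and its two oxygens, and C2 with O9. At 99% of the stretch of the path in which the bonds change the electronic energy at B3LYP-D3(BJ)/def2-SVP in the gas phase is 15.1 kcal/mol above the minimum at the reactant end of the path, with C7-O9 at 1.44 Å (bond order 0.91), C7-O4 at 2.72 Å (0.01), C2-O9 at 2.18 Å (0.13). At 99% of that stretch the path is not yet at its end: the energy there lies 9.2 kcal/mol above the minimum at the product end of the path. The calculation gives a 5.9 kcal/mol reaction energy in electronic energy between the minima at the two ends of the path at B3LYP-D3(BJ)/def2-SVP in the gas phase.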